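Which bonds are made and broken in `Clc1ccc([C:8]#[N+:9][CH-:3][C:2]2=[C:6]([CH3:10])CCC2)cc1>>Clc1ccc(/[CH:8]=[N:9]/[CH:3]=[C:2]2/CCC[C:6]2=[CH2:10])cc1`, and what barrier does this step have?

H10-C8 has to be made and H10-C10 has to be broken. As drawn, from left to right, this step is a [1,6] shift of hydrogen from a methyl group, cis to the dipole on the far carbon of the vinyl group, to the nitrile carbon of a C-vinyl nitrile ylide, giving a 2-azatriene.

The reactant is built on a five-membered carbocycle with one ring double bond, between C2 and C6. C6 carries the methyl carbon C10, which holds H10 and two other hydrogens. C2 carries C3, a carbon with one hydrogen and the formal negative charge. C3 is bonded to N9, which bears the formal positive charge, and N9 is joined by a triple bond to C8. The other substituent on C8 is a benzene ring with a chlorine atom para to it. The two carbons that exchange H10 stand at the ends of an unbranched chain of six atoms: C10, C6, C2, C3, N9, C8.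

The product carries no formal charges. C8 now bears the former H10 and the chlorophenyl ring and is double-bonded to N9. C10-C6 rises to a double bond, which makes C10 a methylene end on the ring. C6-C2 drops to a single bond. C2-C3 rises to a double bond, and the ring now has two exocyclic double bonds on the neighbouring atoms C2 and C6.

Both barriers are electronic energies in the gas phase, counted from the reactant at its lowest located minimum, on geometries from B3LYP-D3(BJ)/def2-SVP. From M06-2X/def2-TZVP to ωB97M-V/def2-TZVP this step's barrier goes from 19.0 kcal/mol to 18.0 kcal/mol: by -1.0 kcal/mol. In its class the 166 steps computed alike have a median move of -1.0 kcal/mol; the middle eight tenths reach from -1.5 kcal/mol to -0.7 kcal/mol: this step lies inside that span. What to allow for on a next step of this class computed alike: 0.5 kcal/mol around the barrier at M06-2X/def2-TZVP with the class's median added, as in eight of ten or more of these steps. Left as they are, this step's two barriers are 1.0 kcal/mol apart; after the median is added the sum, 18.0 kcal/mol, stands 0.0 kcal/mol away, within the allowance. The 166 steps counted include this step.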